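A: Take `Fc1ccccc1[C:7]1=[CH:6][C@H:1]2O[C@@H:5]1[CH:8]=[CH:4]2>>Fc1ccccc1[C:7]#[CH:6].o1[cH:1][cH:4][cH:8][cH:5]1`: the bonds to break are C1-C6 and C5-C7, and no new bond forms.

B: What does the reactant look like as drawn?

A: Draw it as `Fc1ccccc1[C:7]1=[CH:6][C@@H:1]2[CH:4]=[CH:8][C@H:5]1O2`: a six-membered carbon ring bridged by one oxygen atom. The oxygen joins C1 and C5, and between those two carbons run two carbon bridges, C6 and C7 on one side, C4 and C8 on the other. Each bridge holds a double bond as drawn. C7 carries the fluorophenyl ring, whose fluorine stands ortho to the carbon joined to C7, and C6 carries a hydrogen.

B: What comes away when C1-C6 and C5-C7 are gone?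

A: C6 and C7 leave as the alkyne `[CH:6]#[C:7]c1ccccc1F`, with the aryl ring still on C7 and the hydrogen still on C6. C1, C4, C8 and C5 stay in one five-membered ring with the oxygen: furan, `c1ccoc1`.

B: And the bonds that remain?

A: C7-C6 rises to a triple bond. C1-C4 and C8-C5 each rise to a double bond, and C4-C8 drops to a single bond. The carbon-oxygen bonds at C1 and C5 stay in place.

B: Is anything left of the stereocentres?

A: C1 and C5 are the stereocentres of the reactant, and neither product has one.

B: Does anything change on the fluorophenyl ring?

A: No bond of that ring changes in the reaction as drawn.

B: And read from right to left?

A: Read that way it is a Diels-Alder reaction of furan with the alkyne, so the step as drawn is a retro-Diels-Alder fragmentation.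

B: How high is the barrier for that fragmentation?

A: Each number in a solvent rests on single points at the gas-phase geometries, in electronic energy at B3LYP-D3(BJ)/def2-SVP, and is set against the gas phase; the barrier is counted from the minimum at the reactant end of the path; up to 0.5 kcal/mol counts as about the same.

B: And for this oxygen-bridged reactant?

A: The calculation finds a barrier of 35.3 kcal/mol in the gas phase.

B: The conductor-like model raises the barrier by 0.4 kcal/mol in acetonitrile and raises it by 0.2 kcal/mol in toluene: both count as about the same as in the gas phase.

A: SMD raises the barrier by 0.8 kcal/mol in acetonitrile and raises it by 0.9 kcal/mol in toluene.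

B: For toluene SMD leaves the barrier 0.7 kcal/mol above the conductor-like model's, the larger of the two gaps between the models.

A: By charge is meant the IAO charge. The labelled atoms are C1, C4, C5, C6, C7 and C8, the ring carbons of the reactant as drawn, and at them C1-C6 and C5-C7 break, C1-C4 and C8-C5 rise to double bonds, C7-C6 rises to a triple bond and C4-C8 drops to a single bond.

B: At the transition state the labelled atoms bear about as much charge, signs aside, as at the reactant end of the path. Of every 100 steps computed alike whose labelled atoms bear about as much charge, signs aside, at the transition state, acetonitrile in the conductor-like model lowers the barrier in 51, leaves it about the same in 33 and raises it in 16: this step is one of the 33 with about the same barrier; in SMD acetonitrile raises this step's barrier.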